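`N/[C:6]([C:5](=O)[CH2:8]O)=[CH:2]/O`

Notes on one step, for later. On C6 sit an amino group and the carbonyl carbon C5, and C6 is double-bonded to C2, which bears one hydrogen and a hydroxyl group, so C6 and C2 are the two carbons of an enol. C5 is a ketone carbon: besides its oxygen it is bonded to C6 and to C8, and C8 is the methylene carbon of a hydroxymethyl group. The step as drawn is `N/[C:6]([C:5](=O)[CH2:8]O)=[CH:2]/O>>N[C:6](=[C:5]=O)[CH:2](O)[CH2:8]O`. By its class are meant the steps of two public data sets, computed anew, that share its pattern of bonds formed, broken and changed in order between the same elements.

The reactant is an amino enol and a hydroxy ketone in one molecule, with its carbon chain running C2, C6, C5, C8. Both sides hold the same atoms, so this is an isomerisation of one molecule, and no second molecule takes part. One single bond is exchanged for another: C8-C5 breaks and C8-C2 forms. The hydroxymethyl group therefore changes its carbon, from the ketone carbon C5 to the enol carbon C2, and it carries its hydroxyl group and both methylene hydrogens with it. In the same step C5-C6 rises to a double bond and C6-C2 drops to a single bond. The amino group stays on C6 and the hydroxyl group stays on C2, and every hydrogen stays on its atom as drawn. The product is a ketene: C5 now bears only its oxygen and C6, with double bonds to both, and C2 is a saturated carbon bearing hydrogen, hydroxyl and the new bond to C8. At the saddle point the reacting atoms C8, C5, C6 and C2 form a ring of four atoms.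

On geometries from B3LYP-D3(BJ)/def2-SVP throughout: electronic energies in the gas phase, with barriers from the minimum at the reactant end of the path. Between B3LYP/def2-SVP and B3LYP-D3(BJ)/def2-SVP this step's barrier moves by -0.5 kcal/mol: from 80.8 kcal/mol to 80.3 kcal/mol. The 808 steps of its class computed alike show -0.4 kcal/mol in the median for that change, eight of ten between -1.4 kcal/mol and +0.4 kcal/mol: this step lies inside that span. Between B3LYP/def2-SVP and B3LYP-D3(BJ)/def2-SVP the class's median move is small, -0.4 kcal/mol: on a next step of this class computed alike it is the allowance that counts: 1.0 kcal/mol around the barrier at B3LYP/def2-SVP with the median added, as in eight of ten or more of these steps. This step's own sum, 80.4 kcal/mol, misses its barrier at B3LYP-D3(BJ)/def2-SVP by 0.1 kcal/mol: within the allowance; with nothing added the two barriers lie 0.5 kcal/mol apart; this step is one of the 808 steps counted.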